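`C/[N:5]=[C:4](\c1ccc(Cl)cc1)[O:6][C:3](C)=O`

Take N5-C3, the bond you have to make, and O6-C3, the bond you have to break, and find both in the reaction as drawn: `C/[N:5]=[C:4](\c1ccc(Cl)cc1)[O:6][C:3](C)=O>>C[N:5]([C:4](c1ccc(Cl)cc1)=[O:6])[C:3](C)=O`. As drawn, from left to right, this step is a Mumm rearrangement. What is the molecule on the reactant side? It is an imine carrying an acyl-oxygen link: O6 stands on C4 and ties it to C3, the carbonyl carbon of an acetyl group. And N5? On this side it has no bond to C3, and a methyl group is its one substituent. A para-chlorophenyl ring sits on C4, with its chlorine para to C4. What stands on the product side? An imide: N5 now holds C3 and C4, each of them a carbonyl carbon, along with its methyl group. Which group does C3 belong to there? It is still the acetyl group, now a substituent on N5. What happens to O6? Its bond to C3 is gone, and O6 stays on C4 alone. C4-O6 rises to a double bond. C4-N5 drops to a single bond. You can now read C4 as the carbonyl carbon of a para-chlorobenzoyl group. Both reaction energies are differences between the reactant and the product, each at its lowest located minimum, product side less reactant side; the geometries, the harmonic frequencies and the energies all come from one level, B3LYP-D3(BJ)/def2-SVP in the gas phase; throughout this class one molecule becomes another. The correction of this step is +1.1 kcal/mol: its reaction energy is -18.8 kcal/mol in electronic energy and -17.7 kcal/mol with zero-point energy. Every vibration keeps some energy even at absolute zero, its zero-point energy; as many molecules leave as entered, and what changes is how stiff the vibrations are. Taking every class together, over 14,077 computed steps in which one molecule becomes another, none larger than 26 non-hydrogen atoms, the corrections centre on a median of 0.0 kcal/mol, with four in five between -0.9 kcal/mol and +1.8 kcal/mol; without a class to go by, the estimate is the electronic reaction energy itself, give or take 1.8 kcal/mol. For the 147 steps counted in this class alone the correction has a median of +0.9 kcal/mol and spans +0.4 kcal/mol to +1.1 kcal/mol in four cases of five; the step told here stands at the upper end of that range. The finer rule puts the reaction energy with zero-point energy of a further step of the class at its electronic reaction energy plus 0.9 kcal/mol, margin 0.5 kcal/mol, as far as that range reaches from the median; the two margins come from how far the corrections scatter; the error of the level itself is in neither. On this step the coarser rule adds nothing: -18.8 kcal/mol against -17.7 kcal/mol computed, 1.1 kcal/mol apart, inside the coarser rule's margin of 1.8 kcal/mol. The class's rule, worked likewise: -18.8 kcal/mol plus 0.9 kcal/mol gives -17.9 kcal/mol, 0.2 kcal/mol from the computed -17.7 kcal/mol, inside the class's margin of 0.5 kcal/mol; on this step the class's rule is the closer of the two.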